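`Clc1cccc[c:9]1[N+:1]#[C-:6]`

In this case the reacting atoms sit on a benzene ring that carries two substituents on neighbouring carbons: a chlorine atom and an isocyano group. The ring carbon that bears the isocyano group is C9, so one of its two ring neighbours holds the chlorine atom and the other holds a hydrogen. Bonded to C9 is the nitrogen N1, and N1 is joined by a triple bond to the terminal carbon C6. As drawn, N1 carries a formal positive charge and C6 a formal negative charge, so the isocyano group is written with separated charges on two adjacent atoms. The reaction as drawn is `Clc1cccc[c:9]1[N+:1]#[C-:6]>>Clc1cccc[c:9]1[C:6]#[N:1]`. Both sides hold the same atoms, so the step is an isomerisation: nothing enters and nothing leaves. On the product side the ring and its chlorine atom stand as they did, and the two-atom unit is attached the other way round. C9 now carries C6, N1 has become the terminal atom, and the triple bond between C6 and N1 is drawn on both sides. The formal charges of the reactant are gone from the product, which is drawn with a neutral cyano group on the ring. At C9 one neighbour is exchanged for another, while the other two bonds of that carbon, both within the ring, are drawn unchanged. The step as written is thus a change of which end of the two-atom unit is held by the ring. How high is the saddle point between these two minima?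

Energies are electronic, at B3LYP-D3(BJ)/def2-SVP; the barrier is counted from the minimum at the reactant end of the path; each number in a solvent rests on single points at the gas-phase geometries and is set against the gas phase; 0.5 kcal/mol or less counts as about the same. For this exchange of neighbours at C9 the calculation finds a barrier of 41.9 kcal/mol in the gas phase. With the conductor-like model, acetonitrile raises the barrier by 0.3 kcal/mol; toluene raises it by 0.2 kcal/mol: both count as about the same as in the gas phase. With SMD, acetonitrile lowers the barrier by 0.3 kcal/mol; toluene lowers it by 0.1 kcal/mol: both count as about the same as in the gas phase. Between the conductor-like model and SMD the barrier differs most for acetonitrile: by 0.6 kcal/mol, SMD's being the lower. Charges are IAO charges. C9 is the ring carbon beside the chlorine-bearing carbon, N1 is the nitrogen and C6 the terminal carbon of the isocyano group, and at these atoms the C9-C6 bond forms and the C9-N1 bond breaks. At the transition state the labelled atoms bear about as much charge, signs aside, as at the reactant end of the path. Of every 100 steps computed alike whose labelled atoms bear about as much charge, signs aside, at the transition state, acetonitrile in the conductor-like model lowers the barrier in 51, leaves it about the same in 33 and raises it in 16: this step is one of the 33 with about the same barrier; in SMD acetonitrile leaves this step's barrier about the same.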